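Notes to self on one cycloaddition, forecast against calculation. The forecaster could see the two drawn reactants, the drawn product, the list of bonds that change, the method and the medium. It could see no energy, no length and no bond order. What it had in front of it was `Br[C:3]([CH:4]=[CH2:9])=[CH2:5].O=[N+]([O-])[CH:1]=[CH2:8]>>O=[N+]([O-])[C@H:1]1[CH2:9][CH:4]=[C:3](Br)[CH2:5][CH2:8]1`. To fix the names, partner A is `[CH2:9]=[CH:4][C:3](=[CH2:5])Br`, which bears C3, C4, C5 and C9, and partner B is `[CH2:8]=[CH:1][N+](=O)[O-]`, which bears C1 and C8.

What the drawings alone say: the bromine sits on C3 and the nitro group on C1. Partner A is a chain of four carbons running C5, C3, C4, C9. C9-C1 forms and C5-C8 forms, and these two new bonds give a six-membered ring in the product. In the product C4-C3 rises to a double bond. C9-C4 drops to a single bond, C3-C5 drops to a single bond and C1-C8 drops to a single bond. The bromine-bearing carbon and the nitro-bearing carbon end up across the ring from each other.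

Now the forecast. The forecaster reasoned that the nitro group would pull electron density out of the alkene, and that this should bring the barrier down against that of a plain alkene. It thought of the bromine as a weak donor into the four-carbon chain that would mainly steer where the groups end up. The forecaster argued that so polarized an alkene should close its two bonds unevenly. It reasoned that C1 would best carry the negative charge that builds up, so the bond to C1 should stay long at the saddle point. The bond from C8 to C5 was expected to be the shorter of the two. The forecaster judged that trading two pi bonds for two sigma bonds should release a lot of energy, so the saddle point should come early, with both new bonds still long. For the barrier it expected a moderate value in enthalpy.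

Then the calculation, starting with geometry. The reacting atoms form a ring of six atoms at the saddle point, in the exo arrangement, and the structure has a single imaginary frequency of 444i cm-1. The optimised saddle point has C9-C1 at 2.49 Å at the transition state. On this distance, the forecast of 2.52 Å for C9-C1 is 0.03 Å longer than the calculated value and counts as a hit. The other new bond comes out as C5-C8 at 2.09 Å. The forecast of 2.12 Å for C5-C8 is 0.03 Å longer than the calculated value and counts as a hit. For reference, both new bonds finish alike, with C9-C1 at 1.53 Å at the product end of the path and C5-C8 at 1.53 Å.

How far along are the bonds? A convention to keep in mind: charges are IAO charges and bond orders are Wiberg bond orders in the IAO basis, at B3LYP-D3(BJ)/def2-SVP. By that measure C9-C1 has made 23% of its change in bond order at the transition state, and C5-C8 has made 43% of its change in bond order. Averaged, the two forming bonds have made 33% of their change in bond order on average. As to where the saddle point sits on the path, the blind forecast that the transition state would be early holds: the saddle point is early.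

The old bonds at that point: I note a C4-C3 bond order of 1.31 at the transition state, a C9-C4 bond order of 1.62 and a C3-C5 bond order of 1.46. The alkene of partner B shows a C1-C8 bond order of 1.48. For the flow of charge between the two molecules, partner A has given up 0.13 e of charge at the transition state. On the orbital side, the gap from the HOMO of partner B to the LUMO of partner A at B3LYP-D3(BJ)/def2-SVP, 6.9 eV, is larger than the gap from the HOMO of partner A to the LUMO of partner B at B3LYP-D3(BJ)/def2-SVP, 4.1 eV.

Energies come at the end. Convention: barriers are counted from the separated molecules; unless something else is named they are given in enthalpy, in the gas phase, at ωB97M-V/def2-TZVP//B3LYP-D3(BJ)/def2-SVP. Splitting the climb into parts, the 16.3 kcal/mol of electronic energy to distort partner A, the 9.5 kcal/mol of electronic energy to distort partner B and the electronic interaction energy of -17.9 kcal/mol between them add up to the barrier of 7.9 kcal/mol in electronic energy above the separated molecules at B3LYP-D3(BJ)/def2-SVP in the gas phase. The whole reaction has a reaction energy in enthalpy between the separate, relaxed molecules of the two sides at ωB97M-V/def2-TZVP//B3LYP-D3(BJ)/def2-SVP in the gas phase that comes to -47.2 kcal/mol. The number I want to remember is a barrier of 16.4 kcal/mol in enthalpy above the separated molecules at ωB97M-V/def2-TZVP//B3LYP-D3(BJ)/def2-SVP in the gas phase. Set against it, the blind forecast of 15.5 kcal/mol for the barrier in enthalpy above the separated molecules at ωB97M-V/def2-TZVP//B3LYP-D3(BJ)/def2-SVP in the gas phase lies 0.9 kcal/mol under the calculated value and counts as a hit.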